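Two groups flank the reacting atoms in `C[C:3](=O)[O:6]/[CH:1]=[CH:4]\[CH:7]=[N:2]\c1ccoc1`: an acetyl group on O6 and a furan ring on N2. The product side is `C[C:3](=O)[N:2](c1ccoc1)/[CH:7]=[CH:4]\[CH:1]=[O:6]`. As drawn, from left to right, this step is a 1,5-shift of an acyl group from oxygen to nitrogen.

On the left, the molecule is an enol acetate and an imine in one. O6 is bonded to the acetyl carbon C3 and to C1, and C1 carries a double bond to C4. C4 is joined by a single bond to C7, and C7 carries a double bond to N2. The chain from O6 to N2 runs through five atoms, counting both ends, and each of its three carbons bears one hydrogen. The drawing has O6 and C7 on the same side of the double bond between C1 and C4. N2 bears no hydrogen, and the furan ring is joined to it through a ring carbon that is not next to the ring oxygen.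

On the right, the molecule is an amide at one end and an aldehyde at the other. The new bond is N2-C3, and the bond that is gone is O6-C3. In the chain, C1-O6 rises to a double bond, C4-C1 drops to a single bond, C7-C4 rises to a double bond, and N2-C7 drops to a single bond. The drawing has N2 and C1 on the same side of the double bond between C7 and C4. Both molecules are neutral.

The level is B3LYP-D3(BJ)/def2-SVP in the gas phase, for geometries and harmonic frequencies too; throughout this class one molecule becomes another; both reaction energies are differences between the reactant and the product, each at its lowest located minimum, product side less reactant side. In electronic energy the reaction energy is -5.2 kcal/mol, with zero-point energy -4.8 kcal/mol: this step's correction comes to +0.4 kcal/mol. Zero-point energy is what vibrations hold even at absolute zero; the number of molecules stays the same, so no free motion is traded for vibration: the correction comes from vibrations that have grown stiffer or softer. Leaving the class aside and counting all 14,077 computed steps in which one molecule becomes another, none larger than 26 non-hydrogen atoms, the corrections have their median at 0.0 kcal/mol; -0.9 kcal/mol to +1.8 kcal/mol holds four in five; a step of an unknown class can go by its electronic reaction energy alone, give or take 1.8 kcal/mol. Within the class, over 156 counted steps, the correction has its median at +0.8 kcal/mol; +0.3 kcal/mol to +1.3 kcal/mol holds four of five; this step's own correction lies inside that range. On a further step of the class the estimate of the reaction energy with zero-point energy is its electronic reaction energy plus 0.8 kcal/mol, give or take 0.5 kcal/mol, as far as that range reaches from the median; neither margin says how accurate a reaction energy is at this level: each measures the spread of the correction. On this step the coarser rule adds nothing: -5.2 kcal/mol against -4.8 kcal/mol computed, 0.4 kcal/mol apart, inside the coarser rule's margin of 1.8 kcal/mol. Worked with the class's median, -5.2 kcal/mol plus 0.8 kcal/mol comes to -4.4 kcal/mol, 0.4 kcal/mol from the computed -4.8 kcal/mol, inside the class's margin of 0.5 kcal/mol; the two estimates are equally close.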